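The forecaster thought first of an acetyl group changing places within one molecule. That much anyone can read off the drawing. The reactant is `C=[C:3]=[C:7](C)[C@:9](C)(N)[C:2](C)=O`, and the product is `C=[C:3]([C:2](C)=O)/[C:7](C)=[C:9](\C)N`. In the reactant the carbonyl carbon C2 is bonded to C9, the carbon that also carries a methyl group and the amino group. In the product C2 is bonded to C3. Between the two drawings C2-C9 breaks and C2-C3 forms. C3-C7 drops to a single bond, and C7-C9 rises to a double bond. The four reacting atoms C2, C3, C7 and C9 make up a ring of four at the transition state.

From the structures the forecaster reasoned that the amino group on C9 could feed electron density into C9 as the old bond weakened. It reasoned that C2-C9 could therefore stretch at small cost. The forecaster argued that the carbonyl group could take up electron density at C2, so that the migrating group would be polarised. C7 was expected to hand the electron shift on between C9 and C3. The forecaster pictured C2 at roughly equal distances from C9 and C3. It reasoned that the amino group would help the old bond give more than the allene would help the new one form, so it expected the breaking bond to be the shorter of the two, with both beyond ordinary single-bond length. On the barrier, the forecaster thought that a shift of this kind would be costly by nature. It expected the amino group and the carbonyl group to soften that cost. The product was expected to be the more stable side, and the transition state was expected to be central all the same.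

Now the geometry at the saddle point. The calculation gives 1.81 Å for C2-C9 and 1.80 Å for C2-C3 at the transition state. For what follows, by bond order is meant the Wiberg bond order in the IAO basis, by charge the IAO charge, at B3LYP-D3(BJ)/def2-SVP on the data set's geometries. On the bond between the acetyl carbon and its old partner, the calculation gives a C2-C9 bond order of 0.60 at the transition state, and for the new partner a C2-C3 bond order of 0.58. The carbon chain underneath shows a C3-C7 bond order of 1.31 and a C7-C9 bond order of 1.10. On how far each has come: C2-C9 has made 35% of its change in bond order, and C2-C3 has made 58% of its change in bond order. For the pair as a whole, the two forming and breaking bonds have made 46% of their change in bond order on average. The migrating carbon carries a charge of 0.32 e on C2, and its two partners carry a charge of -0.07 e on C3 and a charge of 0.07 e on C9.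

The next question is how high the saddle point stands. A word on conventions: energies are given in electronic energy at B3LYP-D3/TZVP in the gas phase, unless something else is named, and a barrier is counted from the reactant as the data set optimised it on its own. The RGD1 data set gives the energies, at B3LYP-D3/TZVP; ours, on the set's geometries, are the bond orders and charges, at B3LYP-D3(BJ)/def2-SVP; the set assigned the saddle point to this reaction with a trained classifier, and it reports no path followed from it at a DFT level. The data set lists this step in the opposite direction: the side told here as the reactant is the one that it lists as the product, and the barrier told here is counted from the data set's own energies of the saddle point and of that side. For the acetyl shift the calculation gives a barrier in electronic energy at B3LYP-D3/TZVP in the gas phase (above the reactant as the data set optimised it on its own) that comes to 58.1 kcal/mol. For the balance between the two sides it gives a reaction energy of -17.1 kcal/mol in electronic energy at B3LYP-D3/TZVP in the gas phase (between the molecules of the two sides, each as the data set optimised it on its own). The way back has a reverse barrier in electronic energy at B3LYP-D3/TZVP in the gas phase (above the product as the data set optimised it on its own) that comes to 75.2 kcal/mol.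

That leaves the four items to be set against these numbers. On the character of the saddle point: the blind forecast that the transition state would be central holds: the transition state is central. On the bond that breaks: the blind forecast of 2.15 Å for C2-C9 at the transition state is 0.34 Å longer than the calculated value. On the bond that forms: the forecast of 2.25 Å for C2-C3 is 0.45 Å longer than the calculated value. On the height of the climb: the blind forecast of 33.0 kcal/mol for the barrier in electronic energy at B3LYP-D3/TZVP in the gas phase (above the reactant as the data set optimised it on its own) lies 25.1 kcal/mol under the calculated value.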